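`FC(F)[C:7]#[N+:2][S-:5].C1CC[C:1](=[O:8])C1`

A difluoromethyl group sits on C7, and C1 is the carbonyl carbon of a ring of five carbons, in the reaction as drawn: `FC(F)[C:7]#[N+:2][S-:5].C1CC[C:1](=[O:8])C1>>FC(F)[C:7]1=[N:2][S:5][C:1]2(CCCC2)[O:8]1`. The step drawn here, read from left to right, is a 1,3-dipolar cycloaddition of a nitrile sulfide to a carbonyl group. The nitrile sulfide, `FC(F)[C:7]#[N+:2][S-:5]`, is a chain of three atoms: C7 is triple-bonded to N2, N2 bears a formal positive charge, and S5, bonded to N2, bears a formal negative charge. The difluoromethyl carbon on C7 carries two fluorines and one hydrogen. The ketone, `[O:8]=[C:1]1CCCC1`, is cyclopentanone: C1 is double-bonded to O8 and flanked by two ring methylene groups. Two bonds form: C7-O8 joins the nitrile carbon to the carbonyl oxygen, and S5-C1 joins the sulfur to the carbonyl carbon. O8-C1 drops to a single bond, and C7-N2 is drawn as a double bond in the product, `FC(F)[C:7]1=[N:2][S:5][C:1]2(CCCC2)[O:8]1`, which carries no formal charges. That product has a new five-membered ring of C7, N2, S5, C1 and O8. C1 is the spiro atom, shared with the carbocycle and bonded to both S5 and O8. The level is B3LYP-D3(BJ)/def2-SVP throughout, and the kind of energy is electronic; the zero of every barrier is the separated molecules; the geometries are those optimised in the gas phase, and a solvent model enters by single-point energies on them. This step has a barrier of 3.5 kcal/mol in the gas phase and one of 5.9 kcal/mol in a conductor-like polarizable continuum model of toluene: the change of medium shifts the barrier by +2.4 kcal/mol. Among the steps counted for the class, 52 in all, the shifts centre on a median of +1.9 kcal/mol, with eight of ten inside +1.2 kcal/mol to +2.7 kcal/mol; this step belongs to those counted and lies within that span. With a further step of the class in view, the barrier in the conductor-like model of toluene is estimated as the one in the gas phase plus 1.9 kcal/mol, the margin being 0.8 kcal/mol, the span's greatest distance from the median; the margin speaks of the shift alone and leaves open whether the continuum model is right. Worked through for this step, 3.5 kcal/mol plus 1.9 kcal/mol equals 5.4 kcal/mol, while the conductor-like model of toluene gives 5.9 kcal/mol; the two lie 0.5 kcal/mol apart, inside the margin; with nothing added the gap would be 2.4 kcal/mol.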